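`COC(=O)C[C:6]#[N+:9][S-:2].N#CC[CH:1]=[CH2:4]`

Let us put one position on the board: the group on C6. We try four groups there, (methoxycarbonyl)methyl, propyl, 4-chlorophenyl and phenyl, and the rest of the reaction stays as drawn. One member in full looks like this: `COC(=O)C[C:6]#[N+:9][S-:2].N#CC[CH:1]=[CH2:4]>>COC(=O)C[C:6]1=[N:9][S:2][CH2:4][C@@H:1]1CC#N`.

Reading the labels, the first molecule is a chain of C6, N9 and S2, with C6 drawn triple-bonded to N9. The partner, `[CH2:4]=[CH:1]CC#N`, is the same in all four members: a terminal alkene with C4 as its methylene end, while C1 carries a methylene and then a cyano group. Two bonds form, C6-C1 and S2-C4. C1-C4 drops to a single bond, and C6-N9 is drawn triple on the left and double on the right. The product, `COC(=O)CC1=NSC[C@@H]1CC#N`, holds a five-membered ring of sulfur, nitrogen and three carbons.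

Now what differs. The varied group sits directly on C6, the carbon that takes up the new bond to C1, and it stays there in the product, next to N9. Sorted by the atom attached to C6, the four fall into two pairs. In `[S-:2][N+:9]#[C:6]c1ccccc1` and `[S-:2][N+:9]#[C:6]c1ccc(Cl)cc1`, C6 is bonded to a carbon of a benzene ring, and in the second of these a chlorine stands on the ring carbon opposite that attachment. In `CCC[C:6]#[N+:9][S-:2]` and `COC(=O)C[C:6]#[N+:9][S-:2]`, C6 is bonded to a methylene carbon. The propyl chain runs on through two further carbons, and in the other member that methylene carries the ester group, with one atom between C6 and the carbonyl carbon.

How high is the barrier for each of the four, and does the split into two pairs show up in it? Unless the sentence names something else, read every energy as electronic energy at ωB97M-V/def2-TZVP on geometries from B3LYP-D3(BJ)/def2-SVP in the gas phase and every barrier as measured from the separated molecules. The calculation lines up the four in rising order of the barrier in electronic energy above the separated molecules at ωB97M-V/def2-TZVP//B3LYP-D3(BJ)/def2-SVP in the gas phase: the (methoxycarbonyl)methyl member, 7.4 kcal/mol; the propyl member, 9.0 kcal/mol, and the 4-chlorophenyl member, 9.1 kcal/mol, and the phenyl member, 9.3 kcal/mol, about the same. We write beside them a range of 1.9 kcal/mol between the lowest and the highest value of the barrier in electronic energy above the separated molecules at ωB97M-V/def2-TZVP//B3LYP-D3(BJ)/def2-SVP in the gas phase in the series.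

Now one quantity at a time. What is the reaction energy of each member? Here the calculation arranges them in rising order of the reaction energy in electronic energy between the separate, relaxed molecules of the two sides at ωB97M-V/def2-TZVP//B3LYP-D3(BJ)/def2-SVP in the gas phase: the (methoxycarbonyl)methyl member, -55.2 kcal/mol; the 4-chlorophenyl member, -52.7 kcal/mol, and the phenyl member, -52.1 kcal/mol, about the same; the propyl member, -49.7 kcal/mol.

Next, a distance at the saddle point. How long is S2-C4 there in each member? We sort the optimised structures in rising order of the length of S2-C4 at the transition state: the 4-chlorophenyl member, 2.64 Å, and the phenyl member, 2.64 Å, and the propyl member, 2.65 Å, about the same; the (methoxycarbonyl)methyl member, 2.69 Å.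

That leaves the bonds themselves. The bond orders are of Wiberg's kind, in the IAO basis, at B3LYP-D3(BJ)/def2-SVP. Where on the path does the saddle point lie? In the calculation, the transition state is early in all four members.

We begin with the (methoxycarbonyl)methyl member, where C6-C1 has covered 28% of the way to its product bond order at the transition state of the (methoxycarbonyl)methyl member, and S2-C4 has covered 29% of the way to its product bond order. Which of the two new bonds has come further? S2-C4 and C6-C1 are about equally far along at the transition state of the (methoxycarbonyl)methyl member. Turning to the other chain, the two forming bonds have made 31% of their change in bond order on average at the transition state of the propyl member. On the benzene side, the two forming bonds have made 31% of their change in bond order on average at the transition state of the phenyl member, and the two forming bonds have made 30% of their change in bond order on average at the transition state of the 4-chlorophenyl member.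

How evenly do the two bonds change within each pair? For the chains we find a synchronicity of 0.98 at the transition state of the (methoxycarbonyl)methyl member and a synchronicity of 1.00 at the transition state of the propyl member. For the benzene rings the calculation has a synchronicity of 0.96 at the transition state of the phenyl member and a synchronicity of 0.96 at the transition state of the 4-chlorophenyl member.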